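`CNC(=O)[C@H:3]([CH:5]=[CH2:6])[O:7][C:9](C)=[CH2:4]`

Two bonds carry this step: C4-C6 forms and O7-C3 breaks. The starting material is `CNC(=O)[C@H:3]([CH:5]=[CH2:6])[O:7][C:9](C)=[CH2:4]`. In it C3 bears the methylamide group, the vinyl group C5-C6 and the oxygen O7, and O7 is tied to C9, which has a methyl group and the methylene end C4. The product is `CNC(=O)/[CH:3]=[CH:5]/[CH2:6][CH2:4][C:9](C)=[O:7]`. Reading one drawing against the other gives the remaining changes. C9-O7 rises to a double bond, which makes the ketone. C3-C5 rises to a double bond next to the amide carbonyl. C4-C9 drops to a single bond. C5-C6 drops to a single bond. All six atoms take part, and at the saddle point the reacting atoms form a ring of six atoms, a chair.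

The saddle point and the minima on both sides of it were optimised at B3LYP-D3(BJ)/def2-SVP in the gas phase. The other levels used below are single points on those geometries.

As somebody who plans reactions and reads barriers out of papers, I want to know two things. How high is the barrier of this step? And by how much does the number differ when the energy is taken at another level? A word on conventions comes before any number: energies are given in electronic energy at B3LYP-D3(BJ)/def2-SVP in the gas phase, unless something else is named, and a barrier is counted from the reactant at its lowest located minimum.

The shifts come before the barriers themselves. For the single point at M06-2X/6-311+G(d,p), the computed result is this: set against B3LYP-D3(BJ)/def2-SVP, M06-2X/6-311+G(d,p)//B3LYP-D3(BJ)/def2-SVP raises the barrier, counted from the reactant at its lowest located minimum, by 6.0 kcal/mol, both in electronic energy in the gas phase. Then the single point at ωB97X-D/def2-SVP: set against B3LYP-D3(BJ)/def2-SVP, ωB97X-D/def2-SVP//B3LYP-D3(BJ)/def2-SVP raises the barrier, counted from the reactant at its lowest located minimum, by 6.8 kcal/mol, both in electronic energy in the gas phase.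

Now the barriers, in the same order of levels. At the geometry's own level the step has a barrier of 26.0 kcal/mol in electronic energy above the reactant at its lowest located minimum at B3LYP-D3(BJ)/def2-SVP in the gas phase. The next single point yields a barrier of 32.0 kcal/mol in electronic energy above the reactant at its lowest located minimum at M06-2X/6-311+G(d,p)//B3LYP-D3(BJ)/def2-SVP in the gas phase. The remaining single point comes out as a barrier of 32.8 kcal/mol in electronic energy above the reactant at its lowest located minimum at ωB97X-D/def2-SVP//B3LYP-D3(BJ)/def2-SVP in the gas phase.

What does the step give back once the ketone and the new alkene are in place? The optimised structures of the two sides lead to a -20.3 kcal/mol reaction energy in electronic energy between the separate, relaxed molecules of the two sides at B3LYP-D3(BJ)/def2-SVP in the gas phase. For the second level the calculation finds a -19.2 kcal/mol reaction energy in electronic energy between the separate, relaxed molecules of the two sides at M06-2X/6-311+G(d,p)//B3LYP-D3(BJ)/def2-SVP in the gas phase. The third level has a -21.9 kcal/mol reaction energy in electronic energy between the separate, relaxed molecules of the two sides at ωB97X-D/def2-SVP//B3LYP-D3(BJ)/def2-SVP in the gas phase.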